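The carbonyl oxide `[CH2:1]=[O+:9][O-:5]` has a methylene end, C1, joined by a double bond to O9, which bears the formal positive charge; O9 is joined by a single bond to the terminal O5, which bears the formal negative charge. C1 is bonded to two hydrogen atoms besides O9, and O5 has O9 as its sole neighbour. The other partner, `N#CCCCCC[OH:8]`, is an alcohol: its hydroxyl group O8-H8 sits on a chain of five methylene groups that ends in a cyano group. O8 is bonded to H8 and to the end carbon of that chain. Neither partner contains a ring. The reaction as drawn is `[CH2:1]=[O+:9][O-:5].N#CCCCCC[OH:8]>>N#CCCCCC[O:8][CH2:1][O:9][OH:5]`. The step drawn here, read from left to right, is an addition of the O-H bond of a single water or alcohol molecule across a carbonyl oxide, computed in the gas phase.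

In the drawn product `N#CCCCCC[O:8][CH2:1][O:9][OH:5]`, C1 carries O8 and O9, and the former H8 stands on O5. Two bonds form, C1-O8 and O5-H8, one breaks, O8-H8, and C1-O9 drops to a single bond. H8 moves from O8 to O5, and O8 is joined to C1 in the same step. The cyano group takes part in none of these changes, and its carbon-nitrogen triple bond stands unchanged on both sides. Open are the place of the transition state on the path, its height, and the timing of the changes at H8.

The setting, unless another is named: electronic energy, B3LYP-D3(BJ)/def2-SVP, the gas phase, with a barrier measured from the complex of the two partners. Throughout, by bond order is meant the Wiberg bond order in the IAO basis. The path runs in one stage. Where on this path does the transition state lie? 27% of the stretch of the path in which the bonds change lies before the transition state. Judged by how far the bond changes have come at the transition state, 20% on average (under 40% early, over 60% late), the transition state is early; the per cent of the stretch says where it lies on the way, which is another measure. The atoms to look at there are C1, O5, O8 and H8. In the calculation, 27% of the way along the stretch of the path in which the bonds change, the electronic energy at B3LYP-D3(BJ)/def2-SVP in the gas phase lies 3.3 kcal/mol above the complex of the two partners; C1-O8 measures 2.05 Å (bond order 0.32), O5-H8 measures 1.56 Å (0.22), O8-H8 measures 1.04 Å (0.66). How high does the energy stand at that point? The calculation gives a barrier of 3.3 kcal/mol in electronic energy above the complex of the two partners at B3LYP-D3(BJ)/def2-SVP in the gas phase. Beside it stands a barrier of 2.6 kcal/mol in electronic energy above the complex of the two partners at ωB97M-V/def2-TZVP//B3LYP-D3(BJ)/def2-SVP in the gas phase.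

How do the two bonds at H8 compare at the transition state? At the transition state, O5-H8 and O8-H8 are about equally far along. And along the path, do O5-H8 and O8-H8 change together or one after the other? Along the path O5-H8 and O8-H8 change together. Turning to C1-O8, C1-O8 reaches half of its change at 42% of the stretch of the path in which the bonds change. The bonds to look at once more are C1-O8, O5-H8 and O8-H8. Then, on the computed path, 98% of the way along the stretch of the path in which the bonds change, the electronic energy at B3LYP-D3(BJ)/def2-SVP in the gas phase lies 36.1 kcal/mol below the complex of the two partners; C1-O8 measures 1.41 Å (bond order 0.96), O5-H8 measures 0.98 Å (0.80), O8-H8 measures 1.85 Å (0.07). The path goes on beyond the point at 98% of that stretch: the energy there is still 4.5 kcal/mol above the minimum at the product end of the path. The step comes out with a -40.6 kcal/mol reaction energy in electronic energy between the minima at the two ends of the path at B3LYP-D3(BJ)/def2-SVP in the gas phase.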